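What does "the barrier" of this step mean, given that one saddle point can be quoted as several different numbers? The drawn reaction, `O=C1CC[N+:6](=[CH2:3])[N-:7]1.C[C:9](C=O)=[CH2:2]>>C[C@:9]1(C=O)[CH2:3][N:6]2CCC(=O)[N:7]2[CH2:2]1`, puts the groups in view. In the ring partner N6 carries a formal positive charge and the methylene end C3, while N7 carries a formal negative charge and stands next to the ring carbonyl group. In the alkene C9 bears a methyl group and a formyl group, and C2 is a methylene end. Two bonds form, C3-C9 and N7-C2. C3-N6 drops to a single bond, and C9-C2 drops to a single bond. The product carries a new five-membered ring fused to the old one. The step drawn here, read from left to right, is a 1,3-dipolar cycloaddition of an azomethine imine to an alkene. The saddle point in the calculation is exo. How high is it, in which kind of energy, and counted from where?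

What follows is electronic energy at ωB97M-V/def2-TZVP on geometries from B3LYP-D3(BJ)/def2-SVP in the gas phase, with each barrier counted from the separated molecules, wherever nothing else is named. The step has a barrier of 9.1 kcal/mol at ωB97M-V/def2-TZVP//B3LYP-D3(BJ)/def2-SVP in the gas phase, in electronic energy, above the separated molecules.

What does each further kind of energy do to that figure? With zero-point energy included, the step shows a barrier of 10.9 kcal/mol at ωB97M-V/def2-TZVP//B3LYP-D3(BJ)/def2-SVP in the gas phase, in electronic energy with zero-point energy, above the separated molecules. The enthalpy of activation is the difference in enthalpy between the transition state and the starting point of the count. In enthalpy the step has a barrier of 10.1 kcal/mol at ωB97M-V/def2-TZVP//B3LYP-D3(BJ)/def2-SVP in the gas phase, in enthalpy, above the separated molecules. In free energy the calculation finds a barrier of 26.1 kcal/mol at ωB97M-V/def2-TZVP//B3LYP-D3(BJ)/def2-SVP in the gas phase, in free energy (harmonic, 1 atm), above the separated molecules. The barrier, counted from the separated molecules, rises by 17.0 kcal/mol when free energy (harmonic, 1 atm) takes the place of electronic energy at B3LYP-D3(BJ)/def2-SVP in the gas phase. With the low modes treated after Grimme, the step carries a barrier of 25.4 kcal/mol at ωB97M-V/def2-TZVP//B3LYP-D3(BJ)/def2-SVP in the gas phase, in free energy (low modes after Grimme, 1 atm), above the separated molecules. With the standard state changed too, the count comes to a barrier of 23.5 kcal/mol at ωB97M-V/def2-TZVP//B3LYP-D3(BJ)/def2-SVP in the gas phase, in free energy (low modes after Grimme, 1 M), above the separated molecules.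

From where is the barrier counted? Until now the zero was the separated molecules. The two partners also form a complex, the minimum at the reactant end of the path. From that complex the step has a barrier of 16.3 kcal/mol at ωB97M-V/def2-TZVP//B3LYP-D3(BJ)/def2-SVP in the gas phase, in electronic energy, above the complex of the two partners. In free energy the same zero gives a barrier of 18.5 kcal/mol at ωB97M-V/def2-TZVP//B3LYP-D3(BJ)/def2-SVP in the gas phase, in free energy (low modes after Grimme, 1 M), above the complex of the two partners. How far apart do the two zeros lie? Counted from the complex of the two partners the barrier in electronic energy at B3LYP-D3(BJ)/def2-SVP in the gas phase is 9.1 kcal/mol higher than counted from the separated molecules. Keep basis-set superposition in mind: with a double-zeta basis, partners that sit close use each other's basis functions, so the complex and the saddle point both come out a few kcal/mol too low relative to the separated molecules.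

Where does the step lead? The path shows a -26.6 kcal/mol reaction energy at B3LYP-D3(BJ)/def2-SVP in the gas phase, in electronic energy, between the minima at the two ends of the path. The step ends with a -31.7 kcal/mol reaction energy at ωB97M-V/def2-TZVP//B3LYP-D3(BJ)/def2-SVP in the gas phase, in electronic energy, between the minima at the two ends of the path.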